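`C[C:1]([CH3:6])=[C:3](C)[CH-:7][N+:5]#[C:10]C#N>>C[C:1](=[CH2:6])/[C:3](C)=[CH:7]\[N:5]=[CH:10]\C#N`

`C[C:1]([CH3:6])=[C:3](C)[CH-:7][N+:5]#[C:10]c1ccc(F)cc1>>C[C:1](=[CH2:6])/[C:3](C)=[CH:7]\[N:5]=[CH:10]\c1ccc(F)cc1`

Read from left to right, both reactions drawn here are of one class: each is a [1,6] shift of hydrogen from a methyl group, cis to the dipole on the far carbon of the vinyl group, to the nitrile carbon of a C-vinyl nitrile ylide, giving a 2-azatriene.

The cyano member and the 4-fluorophenyl member differ at one spot: the group on C10 is a cyano group in the cyano member and a 4-fluorophenyl group in the 4-fluorophenyl member. The rest of the two starting molecules is drawn alike. Each is an open chain. C1 carries a methyl group and the methyl carbon C6, and it is double-bonded to C3. C3 carries a methyl group of its own and is joined to C7, a carbon with one hydrogen and the formal negative charge. C7 is joined to N5, which holds the formal positive charge, and N5 is triple-bonded to C10.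

Follow the chain from C6 through C1, C3, C7 and N5 to C10: the hydrogen H6 travels from one end to the other. In both members the H6-C6 bond breaks and the H6-C10 bond forms. C6-C1 rises to a double bond, C3-C7 rises to a double bond, and C1-C3 drops to a single bond.

The changed group stands directly on C10, an atom that takes on a new bond in this step. In the 4-fluorophenyl member, the fluorine stands on the ring carbon opposite the one joined to C10. Each product is uncharged, with N5 double-bonded to C10, and C10 bears the former H6 next to its cyano or 4-fluorophenyl group.

The barriers are given in electronic energy, all of them at B3LYP-D3(BJ)/def2-SVP; the energies in both media rest on the geometries optimised in the gas phase; a gap is called only where it is larger than 1.0 kcal/mol; both members' barriers are counted from the reactant at its lowest located minimum.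

In the gas phase the barrier is 13.9 kcal/mol for the cyano member and 11.6 kcal/mol for the 4-fluorophenyl member; the 4-fluorophenyl member's is the lower by 2.3 kcal/mol.

The cyano member's barrier stands at 14.7 kcal/mol and the 4-fluorophenyl member's at 12.2 kcal/mol in a conductor-like polarizable continuum model of toluene, a gap of 2.5 kcal/mol with the 4-fluorophenyl member as the lower.

From the gas phase to the conductor-like model of toluene the cyano member's barrier moves by +0.8 kcal/mol and the 4-fluorophenyl member's by +0.6 kcal/mol; the gap between the two, counted as the 4-fluorophenyl member's barrier less the cyano member's, changes from -2.3 kcal/mol to -2.5 kcal/mol, by 0.2 kcal/mol.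

Among 123 counted pairs that 113 reactions of the class form, 0.6 kcal/mol is the median size of a barrier's move and 0.1 kcal/mol that of a gap's; eight of ten gaps move by 0.3 kcal/mol or less; where the gap is called in the gas phase, in 40 pairs, the order holds in the conductor-like model of toluene in 35, turns in none and is too close to call in 5; this pair is one of those counted.

For a further pair of this class, the gap in the conductor-like model of toluene is estimated as the gap in the gas phase, plus or minus 0.3 kcal/mol in eight cases of ten; against a gap's 0.1 kcal/mol, a barrier's own median move is 0.6 kcal/mol: twice as much or more; these numbers are on the change of medium alone, not on how true the continuum model is.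

Worked on this pair: a move of 0.2 kcal/mol, within the allowance of 0.3 kcal/mol; the 4-fluorophenyl member has the lower barrier in the gas phase and in the conductor-like model of toluene alike: the order holds.

How often such an estimate holds was counted on some computed cases of the class; for further cases it may hold less often.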